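Take the step as drawn: `C[C@H]([C@@H](C)Cc1ccc(OC)c(O)c1)Cc1c([c:1]c(OC[CH:8]=[CH2:5])c(OC)c1)O>>c1(c(cc(cc1)C[C@H](C)[C@@H](C)Cc1c(O)[c:1]2[CH2:5][CH:8]COc2c(c1)OC)O)OC`. What can be read off this with confidence? C1 is the aromatic carbon drawn with no hydrogen and no substituent, and it carries the radical. One ring neighbour of C1 bears the hydroxyl group. The other bears the allyloxy group, whose oxygen is tied through a methylene group to C8. C8 carries one hydrogen and is double-bonded to C5, the terminal methylene carbon. The drawing shows a six-membered ring closure by an aryl radical on an allyl group.

What has to change? C5-C1 forms, and the drawing shows no bond breaking. C5-C8 falls to a single bond. In the product the radical stands on C8, inside the new ring, and C5 lies between C1 and C8.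

The drawing leaves the important questions open. How close are C5 and C1 at the saddle point? What length does C5-C8 have in that structure? The transition state has C5-C1 measuring 2.33 Å at the saddle and a C5-C8 distance of 1.34 Å at the saddle. Those lengths mean little alone, so what are they to be measured against? For comparison, the double bond shows a C5-C8 separation of 1.32 Å at the reactant end of the path. The closed ring has a C5-C1 distance of 1.51 Å at the path's end and a C5-C8 distance of 1.48 Å at the end of the path.

Geometry says nothing about cost. How high is the climb to the transition state, and where does the step finish? For the energies, note that barriers start from the reactant-side minimum, as gas-phase electronic energy. The neural network potential OrbMol v2 produced the structures and energies. The calculation returns a barrier of 5.6 kcal/mol. The step as a whole comes out with a reaction energy that comes to -41.5 kcal/mol between the path's two minima. The path was traced from a single starting conformer. The potential stands in for ωB97M-V/def2-TZVPD.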